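`CCC(=O)[C:6]1=[CH:4][O:9][C:1]1(C)C>>CCC(=O)[C:6]([CH:4]=[O:9])=[C:1](C)C`

`C[C:1]1(C)[O:9][CH:4]=[C:6]1CC#N>>C[C:1](C)=[C:6](CC#N)[CH:4]=[O:9]`

The two reactions shown share their class: either one, taken from left to right as drawn, is a four-electron ring opening of a 2H-oxete.

The one change between the two starting materials sits on C6: the propanoyl member carries a propanoyl group there, the cyanomethyl member a cyanomethyl group. On the left-hand side of each reaction stands a four-membered ring with one oxygen, one carbon-carbon double bond and two methyl groups on the same ring carbon. Read by the labels, C1 holds the two methyl groups and is bonded to O9, O9 to C4, C4 to C6 by the double bond, and C6 back to C1. On the right-hand side the ring is gone and each member is an open chain. The same bonds change in both members. O9-C1 breaks. O9-C4 rises to a double bond, the aldehyde of the right-hand side. C6-C1 rises to a double bond, with the two methyl groups at its C1 end. C4-C6 drops to a single bond. On both sides the changed group is attached to C6, an atom whose bonds change. In the propanoyl member its carbonyl carbon is the atom bonded to C6, and the right-hand side has a ketone there. In the cyanomethyl member a methylene carbon is bonded to C6, and the cyano group is attached to that methylene.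

The four reaction energies are electronic energies, computed at B3LYP-D3(BJ)/def2-SVP; a reaction energy is, for both members, the difference between the reactant and the product, each at its lowest located minimum, left-hand side subtracted from right-hand side; structures are not part of the comparison: reactants and products are the gas-phase ones in both media; which member has the lower, that is the more negative, reaction energy is said only for differences above 1.0 kcal/mol.

For the reaction energy in the gas phase the calculation returns -16.0 kcal/mol for the propanoyl member and -25.3 kcal/mol for the cyanomethyl member: the cyanomethyl member is lower in reaction energy by 9.3 kcal/mol.

In a conductor-like polarizable continuum model of acetonitrile the propanoyl member shows a reaction energy of -17.0 kcal/mol, the cyanomethyl member one of -26.7 kcal/mol: a difference of 9.7 kcal/mol, and the cyanomethyl member lies lower.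

The difference, the cyanomethyl member's reaction energy less the propanoyl member's, is itself a reaction energy: that of a formal exchange, the cyanomethyl member's reaction run forwards and the propanoyl member's run backwards.

The propanoyl member's reaction energy shifts by -1.0 kcal/mol between the gas phase and the conductor-like model of acetonitrile; the cyanomethyl member's shifts by -1.4 kcal/mol; the difference reads -9.3 kcal/mol in the gas phase and -9.7 kcal/mol in the conductor-like model of acetonitrile and so changes by 0.4 kcal/mol.

For 368 pairs from 264 reactions of the class, a pair's difference changes by a median of 0.6 kcal/mol, against 1.0 kcal/mol for a reaction energy alone, both as sizes; in eight pairs out of ten the change is 1.1 kcal/mol or less; 303 pairs can be ranked in the gas phase, and in the conductor-like model of acetonitrile the ranking is unchanged in 289, reversed in none and lost, as too close, in 14; this pair was itself counted.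

For one more pair from the class, take the difference in the conductor-like model of acetonitrile to be its value in the gas phase: within 1.1 kcal/mol of that value eight times out of ten; in 289 of the 303 ranked pairs the lower member stays the same; for a single reaction energy the median shift is 1.0 kcal/mol, above the difference's 0.6 kcal/mol yet under two times that; the accuracy of the continuum model is not what these counts test.

This pair's own difference changes by 0.4 kcal/mol between the two settings, within the rule's 1.1 kcal/mol; the ranking is the same both times: the cyanomethyl member lies lower in the gas phase and in the conductor-like model of acetonitrile.

How often such an estimate holds was counted on some computed cases of the class; for further cases it may hold less often.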